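In `O=C[C:8]([CH:5]=[CH2:6])=[CH2:2].C/[N:3]=[CH:7]/C1OCCO1>>C[N:3]1[CH2:2][C:8](C=O)=[CH:5][CH2:6][C@H:7]1C1OCCO1`, two bonds have to be made: C6-C7 and C2-N3. Alongside them, C8-C2 drops to a single bond, C6-C5 drops to a single bond, C7-N3 drops to a single bond, and C5-C8 rises to a double bond.

The step drawn here, read from left to right, is a hetero-Diels-Alder reaction of a diene with a heterodienophile.

What do the partners bring to the step? The diene `[CH2:6]=[CH:5][C:8](=[CH2:2])C=O` carries a formyl group on C8, and its two ends are C2 and C6. The heterodienophile `C/[N:3]=[CH:7]/C1OCCO1` has a methyl group on N3 and, on C7, a five-membered ring with two oxygen atoms. In the product `C[N:3]1[CH2:2][C:8](C=O)=[CH:5][CH2:6][C@H:7]1C1OCCO1`, the atoms N3, C2, C8, C5, C6 and C7 make up a six-membered ring.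

Where do the structures come from? The saddle point and the minima on both sides were optimised at B3LYP-D3(BJ)/def2-SVP, and every other level here is a single point on those geometries. At the saddle point the reacting atoms form a ring of six atoms, and the transition state is exo.

How high is the barrier of this step, and how far does the number differ from level to level? Unless the sentence names something else, read every energy as electronic energy at B3LYP-D3(BJ)/def2-SVP in the gas phase and every barrier as measured from the separated molecules.

What does going to B3LYP-D3(BJ)/6-31G(d) do to the barrier? In the calculation, from B3LYP-D3(BJ)/def2-SVP to B3LYP-D3(BJ)/6-31G(d)//B3LYP-D3(BJ)/def2-SVP the barrier, counted from the separated molecules, moves by 0.7 kcal/mol: the two values count as about the same; both barriers are in electronic energy in the gas phase.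

And going to M06-2X/6-31G(d), which brings another functional? Here, from B3LYP-D3(BJ)/def2-SVP to M06-2X/6-31G(d)//B3LYP-D3(BJ)/def2-SVP the barrier, counted from the separated molecules, rises by 3.0 kcal/mol; both barriers are in electronic energy in the gas phase.

What, then, are the barriers themselves? Computed in the same order of levels, keeping the structures of the saddle point and of the minima on both sides as B3LYP-D3(BJ)/def2-SVP gave them, the barrier in electronic energy above the separated molecules in the gas phase is 5.3 kcal/mol at B3LYP-D3(BJ)/def2-SVP, 6.0 kcal/mol at B3LYP-D3(BJ)/6-31G(d) and 8.3 kcal/mol at M06-2X/6-31G(d).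

Now the two ends of the step, the separate reactants and the ring product. The calculation finds a reaction energy of -41.9 kcal/mol between the separate, relaxed molecules of the two sides, in electronic energy at B3LYP-D3(BJ)/def2-SVP in the gas phase. Next in the same order of levels comes a reaction energy of -39.5 kcal/mol between the separate, relaxed molecules of the two sides, in electronic energy at B3LYP-D3(BJ)/6-31G(d)//B3LYP-D3(BJ)/def2-SVP in the gas phase. The third entry is a reaction energy of -45.5 kcal/mol between the separate, relaxed molecules of the two sides, in electronic energy at M06-2X/6-31G(d)//B3LYP-D3(BJ)/def2-SVP in the gas phase.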